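In `C[Si:9](C)(C)[CH2:1][C:5](c1ccco1)=[O:6]>>C[Si:9](C)(C)[O:6][C:5](c1ccco1)=[CH2:1]` the bond to be made is Si9-O6 and the bond to be broken is Si9-C1. As drawn, from left to right, this step is a 1,3-shift of a silyl group from carbon to oxygen. On the left stands `C[Si:9](C)(C)[CH2:1][C:5](c1ccco1)=[O:6]`, a ketone. Its carbonyl carbon C5 carries three partners: O6 through a double bond, C1 through a single bond, and a furan ring through one of the ring carbons next to the ring oxygen. The furan ring has five ring atoms, one of them oxygen. C1 is a methylene carbon with two hydrogens, and it links C5 to Si9. Si9 carries three methyl groups and C1, which gives it four carbon neighbours. On the right stands `C[Si:9](C)(C)[O:6][C:5](c1ccco1)=[CH2:1]`, a silyl enol ether and an isomer of the ketone. Here Si9 carries the three methyl groups and O6, and O6 bridges Si9 and C5. C1-C5 rises to a double bond. C5-O6 drops to a single bond. C1 is now a methylene end with no bond to silicon. C5 is an alkene carbon bearing O6 and the furan ring. Both molecules are neutral, with no formal charge on any atom. All energies are electronic energies in the gas phase; both levels are run on one set of geometries, from B3LYP-D3(BJ)/def2-SVP; each reaction energy is taken between the reactant and the product, each at its lowest located minimum. From B3LYP-D3(BJ)/def2-SVP to ωB97M-V/def2-TZVP this step's reaction energy goes from -6.1 kcal/mol to -8.3 kcal/mol; that is a shift of -2.2 kcal/mol. Over 203 counted steps of this class, the shift has its median at -1.8 kcal/mol; -2.6 kcal/mol to -0.4 kcal/mol holds eight of ten; among those counted, this step lies inside that span. With a further step of this class in hand, the estimate of the reaction energy at ωB97M-V/def2-TZVP is the value at B3LYP-D3(BJ)/def2-SVP less 1.8 kcal/mol, usually to within 1.4 kcal/mol (how far the span above reaches from its median); what the margin covers is the shift's spread among the counted steps, not the error of either level. For this step the rule yields -6.1 kcal/mol less 1.8 kcal/mol, that is -7.9 kcal/mol; the calculation at ωB97M-V/def2-TZVP has -8.3 kcal/mol; the difference, 0.4 kcal/mol, is inside the margin.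

How often such an estimate holds was counted on some computed cases of the class; for further cases it may hold less often.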